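`C[S@:7](=[O:3])[CH2:4][CH2:2]c1ccc(Br)cc1>>C[S:7][OH:3].Brc1ccc([CH:2]=[CH2:4])cc1`

`COC(OC)[CH2:2][CH2:4][S@:7](C)=[O:3]>>COC(OC)[CH:2]=[CH2:4].C[S:7][OH:3]`

As drawn, from left to right, either reaction is a sulfoxide syn elimination.

The working end is the same in the 4-bromophenyl member and the dimethoxymethyl member: a methyl sulfoxide, in which S7 holds a methyl group and the oxygen O3 and is tied to the methylene carbon C4. C4 is joined to C2, and C2 carries the hydrogen H2. In both reactions the sulfoxide oxygen takes H2 from C2: H2-O3 forms, H2-C2 breaks, and C4-S7 breaks in the same step. C2-C4 rises to a double bond, and O3-S7 drops to a single bond.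

The one thing changed is the group on C2. In the 4-bromophenyl member it is a benzene ring joined to C2 through one ring carbon, with bromine on the ring carbon para to that one. In the dimethoxymethyl member it is a single carbon joined to C2, holding one hydrogen and two methoxy groups. Each group sits directly on a reacting atom, the carbon that gives up H2.

Each reaction gives two products. One is common to both: a sulfur compound in which S7 carries the methyl group and O3, with H2 on that oxygen. The other is an alkene with C4 as its methylene end and the changed group intact on C2.

The geometries come from B3LYP-D3(BJ)/def2-SVP for both levels; at 1.0 kcal/mol or less a gap counts as too close to call; every barrier below is an electronic energy in the gas phase; both members' barriers are counted from the reactant at its lowest located minimum.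

For the 4-bromophenyl member the barrier at B3LYP-D3(BJ)/def2-SVP is 23.6 kcal/mol, for the dimethoxymethyl member it is 22.4 kcal/mol: the dimethoxymethyl member has the lower one, by 1.2 kcal/mol.

At B3LYP-D3(BJ)/def2-TZVP the barrier is 29.8 kcal/mol for the 4-bromophenyl member and 29.4 kcal/mol for the dimethoxymethyl member; the gap, 0.4 kcal/mol, is too close to call.

The barriers move by +6.2 kcal/mol for the 4-bromophenyl member and by +7.0 kcal/mol for the dimethoxymethyl member between B3LYP-D3(BJ)/def2-SVP and B3LYP-D3(BJ)/def2-TZVP; the gap between the two, counted as the dimethoxymethyl member's barrier less the 4-bromophenyl member's, changes from -1.2 kcal/mol to -0.4 kcal/mol, by 0.8 kcal/mol.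

With 74 pairs of 69 reactions of this class counted, barriers move by 6.2 kcal/mol in the median, gaps by 0.7 kcal/mol, each taken without its sign; in eight of ten pairs the gap moves by 1.5 kcal/mol at most; among the 59 pairs with a called gap at B3LYP-D3(BJ)/def2-SVP the order is the same at B3LYP-D3(BJ)/def2-TZVP for 54, the other way round for none and too close to call for 5; this pair is among those counted.

If a further pair of this class is in question, carry the gap over from B3LYP-D3(BJ)/def2-SVP to B3LYP-D3(BJ)/def2-TZVP unchanged and allow 1.5 kcal/mol, which covers eight cases of ten; against a gap's 0.7 kcal/mol, a barrier's own median move is 6.2 kcal/mol: twice as much or more; how true either level is lies outside these numbers.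

The gap of this pair moves by 0.8 kcal/mol, which lies within the 1.5 kcal/mol of eight in ten; the dimethoxymethyl member has the lower barrier at B3LYP-D3(BJ)/def2-SVP; at B3LYP-D3(BJ)/def2-TZVP the two are too close to call.

How often such an estimate holds was counted on some computed cases of the class; for further cases it may hold less often.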